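`CC(C)(C(N(c1ccc(c([c:7]1)CCOc1cccc2[C@H](NCC#C)CCc12)F)C[CH:5]=[CH2:3])=O)C`

Two bonds matter here, C5-C7 and C5-C3, in `CC(C)(C(N(c1ccc(c([c:7]1)CCOc1cccc2[C@H](NCC#C)CCc12)F)C[CH:5]=[CH2:3])=O)C>>C1N(c2ccc(F)c(CCOc3c4CC[C@@H](NCC#C)c4ccc3)[c:7]2[C@@H:5]1[CH2:3])C(=O)C(C)(C)C`. C5-C7 is the new bond. C5-C3 falls to a single bond. Nothing breaks as drawn. As drawn, the step is an attack of an aryl radical on an allyl group that makes a five-membered ring.

Now the neighbours. C7 is a carbon of the fluorinated benzene ring, and it lacks its hydrogen: that is the radical centre. One neighbour of C7 bears the two-carbon ether chain. The other neighbour bears the nitrogen. That nitrogen carries the allyl group and a carbonyl group with a tert-butyl group on it. C5 is the inner alkene carbon, one methylene away from the nitrogen. C3 is the terminal methylene. In the product C3 keeps two hydrogens and holds the unpaired electron, and C5 is a stereocentre. The indane with its propargylamine arm holds no reacting atom.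

How far apart are C5 and C7 at the transition state? How much has the double bond stretched there? What is the barrier? Where does the step finish? I take these one at a time.

For the double bond I begin with a C5-C3 separation of 1.32 Å in the path's first minimum. The transition state has C5-C7 measuring 2.30 Å in the transition structure and C5-C3 measuring 1.35 Å at the saddle point. In the product I read C5-C7 measuring 1.52 Å at the end of the path and C5-C3 measuring 1.48 Å at the end of the path.

Now the energies: the zero is the minimum at the start of the path, in gas-phase free energy (1 atm, 298 K, low modes treated after Grimme). The origin of both energies and geometries is OrbMol v2, which is a neural network potential. For the climb I get a barrier of 5.9 kcal/mol. For the whole step I write down a -30.1 kcal/mol reaction energy from start to end of the path. A single initial conformer stands behind the barrier. The potential was fitted to ωB97M-V with def2-TZVPD.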